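In `[BH3-:3][NH3+:6].CCC/[CH:9]=[N:7]/C>>[BH2:3][NH2:6].CCC[CH2:9][NH:7]C` the bonds to be made are H6-N7 and H3-C9, and the bonds to be broken are H6-N6 and B3-H3.

The step drawn here, read from left to right, is a transfer of two hydrogens from an amine borane to an imine.

What is the molecule on the giving side? `[BH3-:3][NH3+:6]` is the amine borane, with B3 and N6 joined by a single bond. B3 carries three hydrogens, H3 among them, and a formal negative charge. N6 carries three hydrogens, H6 among them, and a formal positive charge.

What is its partner? `CCC/[CH:9]=[N:7]/C` is the imine, with C9 and N7 joined by a double bond. C9 bears one hydrogen and a propyl chain. N7 bears a methyl group and has no hydrogen.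

Which hydrogen ends up on which atom? H3 is bonded to B3 on the left of the arrow and to C9 on the right. H6 is bonded to N6 on the left and to N7 on the right. The hydrogen from boron therefore ends on carbon, and the hydrogen from nitrogen ends on nitrogen. Six named atoms carry every change, while the propyl chain and the methyl group are drawn alike on both sides.

What is new on the right of the arrow? In the secondary amine `CCC[CH2:9][NH:7]C`, C9-N7 drops to a single bond. C9 now bears two hydrogens and N7 bears the former H6. In `[BH2:3][NH2:6]`, B3 and N6 are still joined and each bears two hydrogens, and the formal charges are gone.

In this class two molecules meet at the saddle point; level, geometries and harmonic frequencies: B3LYP-D3(BJ)/def2-SVP, gas phase; both barriers count from the separated molecules. The energy that vibrations keep at absolute zero, the zero-point energy, differs between starting point and saddle point: that difference is added. A correction of -1.6 kcal/mol leads from 5.3 kcal/mol in electronic energy to 3.7 kcal/mol with zero-point energy. In the 49 reactions counted for this class the median correction is -1.3 kcal/mol, four in five from -1.9 kcal/mol to -0.8 kcal/mol. For a further reaction of the class: its electronic barrier less 1.3 kcal/mol, margin 0.6 kcal/mol: enough in at least four of five counted reactions. Here: 4.0 kcal/mol with the median correction, 3.7 kcal/mol by the calculation: 0.3 kcal/mol apart, inside the margin.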